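Reading the drawing first: `O=C(C(F)(F)F)[C:7]#[N+:8][S-:9].CC[C:4](C1CC1)=[O:3]>>CC[C@:4]1(C2CC2)[C:7](C(=O)C(F)(F)F)=[N:8][S:9][O:3]1`. C7 carries a carbonyl carbon that bears a trifluoromethyl group, and C7 is triply bonded to N8, which in turn is bonded to S9. N8 has the formal plus charge and S9 the formal minus charge. On the other partner, C4 carries an ethyl group and a cyclopropyl ring and is double-bonded to O3. Two bonds form, C7-C4 and S9-O3. C4-O3 drops to a single bond, and C7-N8 is drawn triple on the left and double on the right. The product holds a five-membered ring made of C4, C7, N8, S9 and O3.

As drawn, from left to right, this step is a 1,3-dipolar cycloaddition of a nitrile sulfide to a carbonyl group. This way round is computed here as a rival to the other one; whether partners of these two kinds take it in an experiment is not said here.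

The saddle point and the minima on both sides were optimised at B3LYP-D3(BJ)/def2-SVP, and every other level in these notes is a single point on those geometries. How high is the barrier for this saddle point? How far does the number differ from level to level?

Convention for these notes: unless something else is named, an energy here is an electronic energy at B3LYP-D3(BJ)/def2-SVP in the gas phase, and a barrier is counted from the separated molecules. My reference number for this step is a 14.9 kcal/mol barrier in electronic energy above the separated molecules at B3LYP-D3(BJ)/def2-SVP in the gas phase. Swapping the basis set and keeping the functional brings a 14.7 kcal/mol barrier in electronic energy above the separated molecules at B3LYP-D3(BJ)/6-31G(d)//B3LYP-D3(BJ)/def2-SVP in the gas phase. A different functional on that same basis set gives an 18.5 kcal/mol barrier in electronic energy above the separated molecules at M06-2X/6-31G(d)//B3LYP-D3(BJ)/def2-SVP in the gas phase. Keeping that functional and swapping the basis set again yields a 20.7 kcal/mol barrier in electronic energy above the separated molecules at M06-2X/def2-TZVP//B3LYP-D3(BJ)/def2-SVP in the gas phase. A third functional, on that same basis set, comes out with a 20.9 kcal/mol barrier in electronic energy above the separated molecules at ωB97X-D/def2-TZVP//B3LYP-D3(BJ)/def2-SVP in the gas phase.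

Now the reaction energies, in the same sequence. The reference entry is a reaction energy of -17.4 kcal/mol in electronic energy between the separate, relaxed molecules of the two sides at B3LYP-D3(BJ)/def2-SVP in the gas phase. The basis set swap brings a reaction energy of -18.6 kcal/mol in electronic energy between the separate, relaxed molecules of the two sides at B3LYP-D3(BJ)/6-31G(d)//B3LYP-D3(BJ)/def2-SVP in the gas phase. The second functional on that basis set gives a reaction energy of -25.1 kcal/mol in electronic energy between the separate, relaxed molecules of the two sides at M06-2X/6-31G(d)//B3LYP-D3(BJ)/def2-SVP in the gas phase. With its other basis set, the calculation has a reaction energy of -25.3 kcal/mol in electronic energy between the separate, relaxed molecules of the two sides at M06-2X/def2-TZVP//B3LYP-D3(BJ)/def2-SVP in the gas phase. The third functional comes out with a reaction energy of -23.9 kcal/mol in electronic energy between the separate, relaxed molecules of the two sides at ωB97X-D/def2-TZVP//B3LYP-D3(BJ)/def2-SVP in the gas phase.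

What does each level do to the barrier, measured against the level of the geometry? For the basis set swap, in electronic energy in the gas phase, the change from B3LYP-D3(BJ)/def2-SVP to B3LYP-D3(BJ)/6-31G(d)//B3LYP-D3(BJ)/def2-SVP moves the barrier, counted from the separated molecules, by 0.2 kcal/mol, which counts as about the same. Next, in electronic energy in the gas phase, the change from B3LYP-D3(BJ)/def2-SVP to M06-2X/6-31G(d)//B3LYP-D3(BJ)/def2-SVP raises the barrier, counted from the separated molecules, by 3.6 kcal/mol. Then, with the basis set swapped again, in electronic energy in the gas phase, the change from B3LYP-D3(BJ)/def2-SVP to M06-2X/def2-TZVP//B3LYP-D3(BJ)/def2-SVP raises the barrier, counted from the separated molecules, by 5.8 kcal/mol. Finally, in electronic energy in the gas phase, the change from B3LYP-D3(BJ)/def2-SVP to ωB97X-D/def2-TZVP//B3LYP-D3(BJ)/def2-SVP raises the barrier, counted from the separated molecules, by 6.0 kcal/mol.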